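In `N[C-:2](N)[NH+:9]=[CH2:5].C[CH2:7]C>>C[CH:7](C)[CH2:5][NH:9][CH:2](N)N`, C2-H7 and C7-C5 have to be made and C7-H7 has to be broken. The steps classed with this one are steps that start from two molecules, taken from a public data set and computed anew; they share one pattern of bonds with it: a carbon-carbon bond forms, a carbon-hydrogen bond forms, a carbon-hydrogen bond breaks and a carbon-nitrogen double bond becomes a single bond. The class takes in which changing bonds share an atom and leaves out all else in a structure; in size the members go up to 9 non-hydrogen atoms. One reactant, `[CH2:5]=[NH+:9][C-:2](N)N`, is uncharged overall and has two formal charges on neighbouring atoms. C2 carries the negative charge and two amino groups. N9, bonded to C2, carries the positive charge and one hydrogen, and a double bond joins it to C5, a methylene end. The other reactant, `C[CH2:7]C`, is propane: its central carbon, C7, bears H7, one further hydrogen and two methyl groups. H7 passes from C7 to C2, and in the same step C7 attaches to the methylene end, where C5-N9 drops to a single bond. At the saddle point the reacting atoms C2, H7, C7, C5 and N9 form a ring of five atoms. The product, `C[CH:7](C)[CH2:5][NH:9][CH:2](N)N`, is free of formal charges and has a new carbon-carbon bond and a new carbon-hydrogen bond. C7 now bears two methyl groups, one hydrogen and C5; C5 bears two hydrogens, C7 and N9; N9 bears C5, C2 and one hydrogen; C2 bears two amino groups, N9 and the former H7. The geometries come from B3LYP-D3(BJ)/def2-SVP; the barriers, electronic energies in the gas phase, count from the separated molecules. 39.9 kcal/mol at B3LYP/def2-SVP, 32.9 kcal/mol at B3LYP-D3(BJ)/def2-SVP: this step's barrier moves by -7.0 kcal/mol between the two. The 54 steps of its class computed alike show -5.5 kcal/mol in the median for that change, eight of ten between -7.0 kcal/mol and -4.3 kcal/mol: this step lies at the lower edge of that span. With the median of the class added, the barrier at B3LYP/def2-SVP met the one at B3LYP-D3(BJ)/def2-SVP within 1.5 kcal/mol in eight of ten or more of the counted steps; the same sum and allowance serve for a next step computed alike. Left as it stands, this step's 39.9 kcal/mol at B3LYP/def2-SVP lies 7.0 kcal/mol from its barrier at B3LYP-D3(BJ)/def2-SVP; the class's median added gives a sum of 34.4 kcal/mol, 1.5 kcal/mol away: within the allowance. This step is itself among the 54 steps counted.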